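Bonds to make in `CC(=O)[C:7]#[N+:6][O-:3].C[C:2]#[C:5]CO>>CC(=O)[c:7]1[n:6][o:3][c:5](CO)[c:2]1C`: C7-C2 and O3-C5; none is drawn as breaking. The step drawn here, read from left to right, is a 1,3-dipolar cycloaddition of a nitrile oxide to an alkyne. In the nitrile oxide, C7 is triple-bonded to N6, which carries the positive formal charge, and O3, single-bonded to N6, carries the negative one. C7 also bears an acetyl group, attached directly through its carbonyl carbon. The alkyne is a chain of four carbons with a hydroxyl group at one end: C2 and C5 are the triple-bonded pair, C2 bears a methyl group and C5 a hydroxymethyl group. What is new in the product is a five-membered isoxazole ring, running C7, N6, O3, C5, C2 in sequence, with no formal charges. C2 now bears C7 beside its methyl group, and C5 bears O3 beside its hydroxymethyl group. Counted from the separated molecules: electronic energies, gas phase, geometries from B3LYP-D3(BJ)/def2-SVP throughout. At B3LYP-D3(BJ)/def2-SVP this step's barrier is 6.1 kcal/mol, at B3LYP-D3(BJ)/def2-TZVP 9.8 kcal/mol: a move by +3.7 kcal/mol. Of its class 138 steps are computed alike: for them that move has a median of +2.8 kcal/mol, and eight of ten lie between +2.1 kcal/mol and +3.7 kcal/mol: this step lies at the upper edge of that span. An estimate for a next step of the class computed alike: its barrier at B3LYP-D3(BJ)/def2-SVP and the class's median on top, 0.9 kcal/mol either way, for the barrier at B3LYP-D3(BJ)/def2-TZVP; eight of ten or more of the counted steps bear that out. With nothing added this step's barriers at B3LYP-D3(BJ)/def2-SVP and at B3LYP-D3(BJ)/def2-TZVP lie 3.7 kcal/mol apart; the class's median added gives a sum of 8.9 kcal/mol, 0.9 kcal/mol away: within the allowance. This step is itself among the 138 steps counted.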